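`O[C:4](O)=[O:3].O[CH2:6][CH2:2][OH:9]`

Two hydroxyl groups and a double-bonded oxygen, O3, sit on C4 of carbonic acid, `[O:3]=[C:4](O)O`; all three neighbours of C4 are oxygen atoms. In ethylene glycol, `O[CH2:6][CH2:2][OH:9]`, C6 and C2 are adjacent methylene carbons. C6 carries a hydroxyl group, and C2 carries the hydroxyl group made up of O9 and H9. The step as drawn is `O[C:4](O)=[O:3].O[CH2:6][CH2:2][OH:9]>>O[C:4](O)([OH:3])[CH2:6]O.[O:9]=[CH2:2]`.

The class of this step gathers steps that start from two molecules, drawn from a public data set and recomputed alike, in each of which, as here, a carbon-carbon bond forms, a hydrogen-oxygen bond forms, a carbon-carbon bond breaks, a hydrogen-oxygen bond breaks, a carbon-oxygen single bond becomes a double bond and a carbon-oxygen double bond becomes a single bond. The class takes in which changing bonds share an atom and leaves out all else in a structure; in size the members go up to 10 non-hydrogen atoms.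

Which bonds change between the two molecules? In the glycol, C6-C2 breaks and O9-H9 breaks. C6-C4 forms and joins the glycol's C6 to the carbon of the acid. H9-O3 forms, and H9 is the one hydrogen that changes partner. C2-O9 rises to a double bond, and C4-O3 drops to a single bond.

What shape do the reacting atoms take at the saddle point? There C4, O3, H9, O9, C2 and C6 form a ring of six atoms.

What comes out? The larger product, `O[CH2:6][C:4](O)(O)[OH:3]`, has three hydroxyl groups on C4, and its new neighbour C6 keeps C4 tied to a hydroxymethyl group. C2 and O9 leave as formaldehyde, `C=O`.

On geometries from B3LYP-D3(BJ)/def2-SVP throughout: electronic energies in the gas phase, with barriers from the separated molecules.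

+11.9 kcal/mol: by so much this step's barrier moves from B3LYP-D3(BJ)/def2-SVP, 69.7 kcal/mol, to ωB97M-V/def2-TZVP, 81.6 kcal/mol. Its class, 119 steps computed alike, has a median of +9.9 kcal/mol for that change, with eight of ten from +7.4 kcal/mol to +12.7 kcal/mol: this step lies inside that span. For a next step of this class computed alike, add the class's median to its barrier at B3LYP-D3(BJ)/def2-SVP and allow 2.8 kcal/mol either way for the barrier at ωB97M-V/def2-TZVP: it held in eight of ten or more of these steps. If nothing is added, this step's barrier at B3LYP-D3(BJ)/def2-SVP is 11.9 kcal/mol off the one at ωB97M-V/def2-TZVP; with the median added the sum reads 79.6 kcal/mol and misses by 2.0 kcal/mol: within the allowance. This step is one of the 119 steps counted.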